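`C[C:8](C[CH:9]=[C:4](C)C)=[C:3]=N`

Two methyl groups sit on C4 and one methyl group on C8 in the reaction as drawn: `C[C:8](C[CH:9]=[C:4](C)C)=[C:3]=N>>[H]/N=[C:3]1/[C:8]2(C)C[CH:9]2[C:4]1(C)C`. The steps of one class all share one pattern of changing bonds between the same elements; in this step two carbon-carbon bonds form and two carbon-carbon double bonds become single bonds; the members are steps that start from one molecule, taken from a public data set and computed anew. For the class it counts which bonds change and which of them share an atom, nothing else in the molecule; no member has more than 9 non-hydrogen atoms.

The starting material is one open chain with two unsaturated ends. C8 carries a methyl group and a methylene group and is double-bonded to C3, which is double-bonded in turn to a nitrogen bearing one hydrogen: a ketenimine. The methylene group links C8 to C9, a carbon with one hydrogen, and C9 is double-bonded to C4, the end of the chain.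

The step joins these two unsaturated ends inside the one molecule: C8-C9 forms and C4-C3 forms. C8-C3 drops to a single bond, and C4-C9 drops to a single bond. At the saddle point C3, C4, C8 and C9 form a ring of four atoms.

In the product a four-membered carbon ring shares the new C8-C9 bond with a three-membered ring that contains the methylene carbon. C3 is now a ring carbon with the imine nitrogen on it, C4 a ring carbon with its two methyl groups, and C8 and C9 are the two carbons shared by both rings.

Both barriers are electronic energies in the gas phase, counted from the minimum at the reactant end of the path, on geometries from B3LYP-D3(BJ)/def2-SVP. At B3LYP/def2-SVP this step's barrier is 36.1 kcal/mol, at B3LYP-D3(BJ)/def2-SVP 34.3 kcal/mol: a move by -1.8 kcal/mol. Of its class 53 steps are computed alike: for them that move has a median of -0.3 kcal/mol, and eight of ten lie between -1.6 kcal/mol and +0.1 kcal/mol: this step lies under the lower end of that span. A small median move, -0.3 kcal/mol: the allowance is what to mind; for a next step computed alike expect the barrier at B3LYP-D3(BJ)/def2-SVP within 1.3 kcal/mol of its barrier at B3LYP/def2-SVP plus the class's median: the sum lay that near in eight of ten or more of the steps counted. On this step itself the barrier at B3LYP/def2-SVP lies 1.8 kcal/mol from the one at B3LYP-D3(BJ)/def2-SVP; the median added brings it to 35.8 kcal/mol, 1.5 kcal/mol away: outside the allowance. This step belongs to the 53 steps counted.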